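`CC(=O)O[C@H:4]1[CH2:8][CH:3]=[N:9]1`

Bonds to track: C8-C4, C8-C3, N9-C4 and C3-N9, all labelled in `CC(=O)O[C@H:4]1[CH2:8][CH:3]=[N:9]1>>CC(=O)O/[CH:4]=[N:9]/[CH:3]=[CH2:8]`. C8-C4 breaks, C8-C3 rises to a double bond, N9-C4 rises to a double bond, and C3-N9 drops to a single bond. As drawn, from left to right, this step is a four-electron ring opening of a 1-azetine.

The drawn reactant has a four-membered ring. Going round it: C4, C8, C3, N9, and back to C4. The ester group hangs on C4 through its oxygen and stays there in the drawn product. That product is an open chain with N9 between C4 and C3. Each carbon of the ring keeps its hydrogens.

Open questions for these notes. How high is the saddle point between the ring and the chain? When somebody quotes "the barrier" of this step, which number is it? What does each kind of energy put there? And where does the step end up?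

One saddle point can carry several correct barriers, so the convention goes down before any number. Convention for these notes: what follows is electronic energy at ωB97M-V/def2-TZVP on geometries from B3LYP-D3(BJ)/def2-SVP in the gas phase wherever nothing else is named, with each barrier counted from the reactant at its lowest located minimum.

The bare starting figure for the step is a barrier in electronic energy above the reactant at its lowest located minimum at ωB97M-V/def2-TZVP//B3LYP-D3(BJ)/def2-SVP in the gas phase that comes to 29.0 kcal/mol. Everything below keeps the same saddle point and the same reactant minimum; only the energy bookkeeping changes.

Zero-point energy is the next entry, and with it the step has a barrier in electronic energy with zero-point energy above the reactant at its lowest located minimum at ωB97M-V/def2-TZVP//B3LYP-D3(BJ)/def2-SVP in the gas phase that comes to 27.4 kcal/mol. Written as a shift, going from electronic energy to electronic energy with zero-point energy at B3LYP-D3(BJ)/def2-SVP in the gas phase lowers the barrier, counted from the reactant at its lowest located minimum, by 1.6 kcal/mol.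

The enthalpy of activation is the heat taken up at constant pressure in carrying a mole of reactant to the saddle point, with the thermal terms of vibration, rotation and translation counted alongside the zero-point energy. For this step the entry is a barrier in enthalpy above the reactant at its lowest located minimum at ωB97M-V/def2-TZVP//B3LYP-D3(BJ)/def2-SVP in the gas phase that comes to 27.4 kcal/mol. Written as a shift, going from electronic energy to enthalpy at B3LYP-D3(BJ)/def2-SVP in the gas phase lowers the barrier, counted from the reactant at its lowest located minimum, by 1.7 kcal/mol.

Free energy brings two further choices, the treatment of the low modes and the standard state, so I take them one at a time. With every mode harmonic, the step has a barrier in free energy (harmonic, 1 atm) above the reactant at its lowest located minimum at ωB97M-V/def2-TZVP//B3LYP-D3(BJ)/def2-SVP in the gas phase that comes to 27.7 kcal/mol. As a shift, going from electronic energy to free energy (harmonic, 1 atm) at B3LYP-D3(BJ)/def2-SVP in the gas phase lowers the barrier, counted from the reactant at its lowest located minimum, by 1.3 kcal/mol.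

Switching the treatment of the low modes gives a barrier in free energy (low modes after Grimme, 1 atm) above the reactant at its lowest located minimum at ωB97M-V/def2-TZVP//B3LYP-D3(BJ)/def2-SVP in the gas phase that comes to 27.6 kcal/mol. As a shift, going from electronic energy to free energy (low modes after Grimme, 1 atm) at B3LYP-D3(BJ)/def2-SVP in the gas phase lowers the barrier, counted from the reactant at its lowest located minimum, by 1.5 kcal/mol.

The last switch is the standard state. The harmonic treatment then gives a barrier in free energy (harmonic, 1 M) above the reactant at its lowest located minimum at ωB97M-V/def2-TZVP//B3LYP-D3(BJ)/def2-SVP in the gas phase that comes to 27.7 kcal/mol. The treatment after Grimme gives a barrier in free energy (low modes after Grimme, 1 M) above the reactant at its lowest located minimum at ωB97M-V/def2-TZVP//B3LYP-D3(BJ)/def2-SVP in the gas phase that comes to 27.6 kcal/mol.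

That leaves where the step leads, from the ring to the open chain. The step shows a -7.4 kcal/mol reaction energy in electronic energy between the minima at the two ends of the path at ωB97M-V/def2-TZVP//B3LYP-D3(BJ)/def2-SVP in the gas phase. The path shows a -12.2 kcal/mol reaction energy in electronic energy between the minima at the two ends of the path at B3LYP-D3(BJ)/def2-SVP in the gas phase.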